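At the reactant end of the path every bond stands as drawn on the left of the reaction: `COC(=O)[c:2]1[cH:5][cH:6]oc(=O)[cH:8]1.CO[C:7]#[C:3]C>>COC(=O)[C:2]1=[CH:5][C@@H:6]2OC(=O)[C@H:8]1[C:7](OC)=[C:3]2C`. The left-hand molecule holds a six-membered lactone ring of five carbons and one oxygen. Its atoms run C2, C5, C6, the ring oxygen, the carbonyl carbon, C8, and back to C2. C2 carries the methyl ester group, C6 is bonded to the ring oxygen, and C8 is bonded to the carbonyl carbon of the lactone. C5, C6 and C8 each carry one hydrogen. The second molecule is an alkyne: C7 and C3 share the triple bond, C7 carries a methoxy group and C3 carries a methyl group.

As drawn, from left to right, this step is a Diels-Alder reaction of a 2-pyrone with an alkyne.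

Reading the two sides against each other, two bonds form, C8-C7 and C6-C3. Bond orders are Wiberg bond orders in the IAO basis. Around the lactone ring, C2-C5 gains double-bond character, while C5-C6 and C8-C2 each drop to a single bond. C7-C3 drops to a double bond. The product as drawn holds a new six-membered ring of carbon atoms, bridged by the oxygen and the carbonyl carbon of the lactone. The methoxy group stays on C7, the methyl group on C3 and the ester group on C2.

The drawing leaves the energies open. The level is B3LYP-D3(BJ)/def2-SVP in the gas phase and the energies are given in electronic energy, unless something else is named; a barrier is counted from the complex of the two partners. The atoms to watch are the pairs C8 and C7, and C6 and C3. 1% into the stretch of the path in which the bonds change, the electronic energy at B3LYP-D3(BJ)/def2-SVP in the gas phase stands at 16.8 kcal/mol above the complex of the two partners; C8-C7 is 2.59 Å long (bond order 0.06), C6-C3 is 2.70 Å long (0.05).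

Where does the transition state lie? The transition state comes at 38% of the stretch of the path in which the bonds change. How high does the path reach there? The calculation places the summit at a barrier of 26.1 kcal/mol in electronic energy above the complex of the two partners at B3LYP-D3(BJ)/def2-SVP in the gas phase. Beside it stands a barrier of 28.1 kcal/mol in electronic energy above the complex of the two partners at ωB97M-V/def2-TZVP//B3LYP-D3(BJ)/def2-SVP in the gas phase. How far have the bond changes come at the transition state? Judged by how far the bond changes have come at the transition state, 30% on average (under 40% early, over 60% late), the transition state is early; the per cent of the stretch says where it lies on the way, which is another measure. Along the path the bonds change in one stage.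

Then the same two pairs of atoms, C8 with C7 and C6 with C3, come into view again. 99% into the stretch of the path in which the bonds change, the electronic energy at B3LYP-D3(BJ)/def2-SVP in the gas phase stands at 21.0 kcal/mol below the complex of the two partners; C8-C7 is 1.60 Å long (bond order 0.91), C6-C3 is 1.63 Å long (0.92). The point at 99% of that stretch is not the path's end: its energy stands 14.9 kcal/mol above the minimum at the product end of the path. The step has a reaction energy in electronic energy between the minima at the two ends of the path at B3LYP-D3(BJ)/def2-SVP in the gas phase that comes to -35.9 kcal/mol.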